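`Clc1ccc(/[CH:5]=[CH:4]/[CH2:3][N:1]=[N+:6]=[N-:9])cc1`

What can be said without a calculation lies in the drawn connectivity, and this discussion starts there. C5 carries one hydrogen and a benzene ring with a chlorine atom in the para position, and it is joined by a double bond to C4. C4 carries one hydrogen and is bonded to C3, a methylene carbon. C3 holds the azide group through N1. The nitrogen chain runs N1, N6, N9, with the formal positive charge on N6 and the formal negative charge on N9. The reaction as drawn is `Clc1ccc(/[CH:5]=[CH:4]/[CH2:3][N:1]=[N+:6]=[N-:9])cc1>>Clc1ccc([C@@H:5]([N:9]=[N+:6]=[N-:1])[CH:4]=[CH2:3])cc1`. As drawn, from left to right, this step is a [3,3]-sigmatropic shift of an allylic azide (Winstein rearrangement).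

Comparing the two sides, N9-C5 forms and N1-C3 breaks. C3-C4 rises to a double bond and C4-C5 drops to a single bond. This leaves C3 as the terminal carbon of a vinyl group and places the azide group on the carbon that bears the ring. The ring, with its chlorine, takes no part in the drawn bond changes. The three nitrogens stay linked in one chain on both sides, N9-N6 and N6-N1 are drawn double on both sides, and the formal negative charge stands on N1 in the drawn product. C5 is a stereocentre in the product, and the double bond of the reactant is drawn with the E geometry. The drawing fixes these end points; the height of the path and the order of the bond changes belong to the calculation.

For the energies of this discussion, barriers are counted from the minimum at the reactant end of the path; unless something else is named they are given in electronic energy, in the gas phase, at B3LYP-D3(BJ)/def2-SVP. For the bonds, by bond order is meant the Wiberg bond order in the IAO basis.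

Where on the way between the two ends does the transition state lie? The transition state comes at 51% of the stretch of the path in which the bonds change. The two forming and breaking bonds have made 54% of their change in bond order at the transition state, on average: by that measure (under 40% early, over 60% late) it is central; where it lies on the way, in per cent of the stretch, is another measure. The bonds to look at next are N9-C5 and N1-C3: at 50% of the stretch of the path in which the bonds change the electronic energy at B3LYP-D3(BJ)/def2-SVP in the gas phase is 25.3 kcal/mol above the minimum at the reactant end of the path, with N9-C5 at 2.15 Å (bond order 0.32), N1-C3 at 2.24 Å (0.28).

How high is the climb? The calculation finds a 25.3 kcal/mol barrier in electronic energy above the minimum at the reactant end of the path at B3LYP-D3(BJ)/def2-SVP in the gas phase, and alongside it a 28.1 kcal/mol barrier in electronic energy above the minimum at the reactant end of the path at ωB97M-V/def2-TZVP//B3LYP-D3(BJ)/def2-SVP in the gas phase.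

Do N9-C5 and N1-C3 change together, or one after the other? Along the path N9-C5 lags behind N1-C3. For each bond taken alone, N1-C3 reaches half of its change at 34% of the stretch of the path in which the bonds change, and N9-C5 reaches half of its change at 63% of that stretch. Along the path the bonds change in one stage.

Beyond the barrier the same two bonds, N9-C5 and N1-C3, come up once more: at 98% of the stretch of the path in which the bonds change the electronic energy at B3LYP-D3(BJ)/def2-SVP in the gas phase is 12.6 kcal/mol above the minimum at the reactant end of the path, with N9-C5 at 1.55 Å (bond order 0.85), N1-C3 at 2.80 Å (0.03). At 98% of that stretch the path is not yet at its end: the energy there lies 8.1 kcal/mol above the minimum at the product end of the path. The step has a reaction energy in electronic energy between the minima at the two ends of the path at B3LYP-D3(BJ)/def2-SVP in the gas phase that comes to 4.5 kcal/mol.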